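Two bonds have to break in `O=[S:2]1(=O)[CH2:5][CH:7]=[CH:1][CH:4]=[C:3](c2cccnc2)[CH2:9]1>>O=[S:2]=O.c1cncc([C:3](/[CH:4]=[CH:1]\[CH:7]=[CH2:5])=[CH2:9])c1`, C5-S2 and C9-S2, and no pair of atoms that stood apart has to be joined.

The step drawn here, read from left to right, is a cheletropic loss of sulfur dioxide from a 2,7-dihydrothiepine 1,1-dioxide to a hexa-1,3,5-triene whose middle double bond is cis along the chain.

Notes to self on the reactant, `O=[S:2]1(=O)[CH2:5][CH:7]=[CH:1][CH:4]=[C:3](c2cccnc2)[CH2:9]1`: it is a seven-membered ring of S2 and six carbons. S2 bears two oxygens, and its two ring neighbours are the methylene carbons C5 and C9. C5 is bonded to C7 by a single bond, and C7 is double-bonded to C1. C1 is single-bonded to C4, C4 is double-bonded to C3, and C3 is single-bonded to C9. C7, C1 and C4 each bear one hydrogen. C3 bears no hydrogen; its substituent is a pyridine ring, attached through the ring carbon two bonds from the ring nitrogen.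

Breaking the two carbon-sulfur bonds frees S2 with its two oxygens as `O=[S:2]=O`, and the carbons remain as the open chain `[CH2:5]=[CH:7]/[CH:1]=[CH:4]\[C:3](=[CH2:9])c1cccnc1`. In that chain C5-C7, C1-C4 and C3-C9 each rise to a double bond, while C7-C1 and C4-C3 each drop to a single bond. C5 and C9 are now the two methylene ends of the chain, and S2 bears no carbon. C3 now holds the pyridine ring on a carbon double-bonded to C9.

In this class one molecule passes through the saddle point; its barriers here are measured from the reactant at its lowest located minimum, at B3LYP-D3(BJ)/def2-SVP, gas phase, on that level's own geometries and harmonic frequencies.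

The energy that vibrations keep at absolute zero, the zero-point energy, differs between starting point and saddle point: that difference is added to the electronic barrier.

For this step the calculation gives 21.2 kcal/mol in electronic energy and 18.5 kcal/mol with zero-point energy: its correction is -2.7 kcal/mol.

The class is counted over 109 steps: their median correction is -2.7 kcal/mol, and four in five of them fall between -3.0 kcal/mol and -2.5 kcal/mol; the step told here lies inside that range.

The rule to carry over: electronic barrier less 2.7 kcal/mol gives the barrier with zero-point energy, within 0.3 kcal/mol for at least four in five counted steps.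

For this step the median correction gives 18.5 kcal/mol, the computed barrier 18.5 kcal/mol: a gap of 0.0 kcal/mol, inside the margin. With the geometries unchanged, a better level, ωB97M-V/def2-TZVP, gives this step an electronic barrier of 38.2 kcal/mol.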